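Which bonds have to be made and broken in `CCC/[C:1]([CH-:6][N+:4]#[C:9]C)=[N:8]\C>>CCC[c:1]1[cH:6][n:4][c:9](C)[n:8]1C`? As drawn, from left to right, this step is a ring closure of a C-imidoyl nitrile ylide to an imidazole. The new bond is C9-N8, and no bond breaks. The reactant is an open chain of five heavy atoms running N8, C1, C6, N4, C9, with N8 and C9 as its two ends. N8 carries a methyl group and is joined to C1 by a double bond. C1 also carries the propyl group. C6 bears one hydrogen and a formal negative charge, and N4 bears a formal positive charge. C9 is tied to N4 by a triple bond and carries a methyl group of its own. Joining the two ends of the chain gives a neutral five-membered ring of three carbons and two nitrogens. C1-N8 drops to a single bond. C6-C1 rises to a double bond. C9-N4, triple in the reactant, is drawn double in the product. N4 has only its two ring neighbours in the product, with no substituent on it. All barriers rest on electronic energies from B3LYP-D3(BJ)/def2-SVP; every barrier is taken from the reactant at its lowest located minimum; every structure stays as optimised in the gas phase; a solvent model changes the energy alone. This step's barrier is 2.6 kcal/mol in the gas phase and 3.4 kcal/mol in a conductor-like polarizable continuum model of acetonitrile: a change of +0.8 kcal/mol. Looking at all 64 counted steps of this class, the shift of the barrier has +0.9 kcal/mol as its median and +0.4 kcal/mol to +1.3 kcal/mol as the span of eight in ten; this step belongs to those counted and lies within that span. Should a further step of the class come up, the barrier in the gas phase plus 0.9 kcal/mol serves as the estimate of the one in the conductor-like model of acetonitrile, in most cases within 0.5 kcal/mol, the farthest that the span runs from its median; the margin tells how well the one medium's barrier can stand in for the other's, nothing on the continuum model's accuracy; at 0.5 kcal/mol the margin is over half of the median's 0.9 kcal/mol: the rule says which way the barrier shifts rather than how far. Carried out on this step, the rule gives 2.6 kcal/mol plus 0.9 kcal/mol, that is 3.5 kcal/mol; the barrier computed in the conductor-like model of acetonitrile is 3.4 kcal/mol, a distance of 0.1 kcal/mol, inside the margin; with nothing added the gap would be 0.8 kcal/mol.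

How often such an estimate holds was counted on some computed cases of the class; for further cases it may hold less often.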